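`O=S(=O)(c1ccccc1)[C:5]([CH:4]=[CH2:6])=[CH2:9].N#C[C:3]#[CH:1]`

The bonds change in a ring of six reacting atoms at the saddle point, C6, C4, C5, C9, C3 and C1, in `O=S(=O)(c1ccccc1)[C:5]([CH:4]=[CH2:6])=[CH2:9].N#C[C:3]#[CH:1]>>N#C[C:3]1=[CH:1][CH2:6][CH:4]=[C:5](S(=O)(=O)c2ccccc2)[CH2:9]1`. Reading the drawing around that ring, C6-C1 forms and C9-C3 forms, and these two new bonds close the six-membered ring of the product. C4-C5 rises to a double bond, C6-C4 drops to a single bond and C5-C9 drops to a single bond. C1-C3, a triple bond in `[CH:1]#[C:3]C#N`, drops to a double bond. The phenylsulfonyl group stays on C5 and the cyano group stays on C3. The step drawn here, read from left to right, is a Diels-Alder reaction with an alkyne as the dienophile.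

The saddle point and the minima on both sides were optimised at B3LYP-D3(BJ)/def2-SVP, and each further level is a single point on those structures. For a chemist planning this step, two things are open. How high is the barrier, and how far does that number differ from one level to the next? What is the reaction energy at each level?

As for the energies, the setting, unless another is named: electronic energy, B3LYP-D3(BJ)/def2-SVP, the gas phase, with a barrier measured from the separated molecules. For this saddle point the calculation finds a 10.7 kcal/mol barrier in electronic energy above the separated molecules at B3LYP-D3(BJ)/def2-SVP in the gas phase. The first single point comes to a 21.0 kcal/mol barrier in electronic energy above the separated molecules at B3LYP/def2-SVP//B3LYP-D3(BJ)/def2-SVP in the gas phase. The next one stands at a 9.2 kcal/mol barrier in electronic energy above the separated molecules at PBE0-D3(BJ)/def2-SVP//B3LYP-D3(BJ)/def2-SVP in the gas phase. A further single point arrives at a 10.3 kcal/mol barrier in electronic energy above the separated molecules at PBE0-D3(BJ)/def2-TZVP//B3LYP-D3(BJ)/def2-SVP in the gas phase. Then comes a 14.9 kcal/mol barrier in electronic energy above the separated molecules at ωB97X-D/def2-SVP//B3LYP-D3(BJ)/def2-SVP in the gas phase. The last of the six is a 16.3 kcal/mol barrier in electronic energy above the separated molecules at ωB97M-V/def2-TZVP//B3LYP-D3(BJ)/def2-SVP in the gas phase.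

Now the reaction energies. The step comes out with a -71.8 kcal/mol reaction energy in electronic energy between the separate, relaxed molecules of the two sides at B3LYP-D3(BJ)/def2-SVP in the gas phase. The first single point has a -66.3 kcal/mol reaction energy in electronic energy between the separate, relaxed molecules of the two sides at B3LYP/def2-SVP//B3LYP-D3(BJ)/def2-SVP in the gas phase. Next stands a -82.9 kcal/mol reaction energy in electronic energy between the separate, relaxed molecules of the two sides at PBE0-D3(BJ)/def2-SVP//B3LYP-D3(BJ)/def2-SVP in the gas phase. After that the calculation has a -77.8 kcal/mol reaction energy in electronic energy between the separate, relaxed molecules of the two sides at PBE0-D3(BJ)/def2-TZVP//B3LYP-D3(BJ)/def2-SVP in the gas phase. Then comes a -79.0 kcal/mol reaction energy in electronic energy between the separate, relaxed molecules of the two sides at ωB97X-D/def2-SVP//B3LYP-D3(BJ)/def2-SVP in the gas phase. The last of the six is a -72.0 kcal/mol reaction energy in electronic energy between the separate, relaxed molecules of the two sides at ωB97M-V/def2-TZVP//B3LYP-D3(BJ)/def2-SVP in the gas phase.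

Set each barrier against the geometry's own level, one level at a time: what is the shift? At B3LYP-D3(BJ)/def2-SVP, in electronic energy, the D3(BJ) dispersion term lowers the barrier, counted from the separated molecules, by 10.3 kcal/mol. For the next level, in electronic energy in the gas phase, the change from B3LYP-D3(BJ)/def2-SVP to PBE0-D3(BJ)/def2-SVP//B3LYP-D3(BJ)/def2-SVP lowers the barrier, counted from the separated molecules, by 1.5 kcal/mol. One level on, in electronic energy in the gas phase, the change from B3LYP-D3(BJ)/def2-SVP to PBE0-D3(BJ)/def2-TZVP//B3LYP-D3(BJ)/def2-SVP moves the barrier, counted from the separated molecules, by 0.4 kcal/mol: the two values count as about the same. Among the remaining two levels, in electronic energy in the gas phase, the change from B3LYP-D3(BJ)/def2-SVP to ωB97X-D/def2-SVP//B3LYP-D3(BJ)/def2-SVP raises the barrier, counted from the separated molecules, by 4.2 kcal/mol. Finally, in electronic energy in the gas phase, the change from B3LYP-D3(BJ)/def2-SVP to ωB97M-V/def2-TZVP//B3LYP-D3(BJ)/def2-SVP raises the barrier, counted from the separated molecules, by 5.6 kcal/mol.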